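`C[N+:7](C)([O-:1])[CH2:8]/[CH:2]=[CH:9]/c1cccc(F)c1>>C[N:7](C)[O:1][C@@H:9](c1cccc(F)c1)[CH:2]=[CH2:8]`

`C[N+:7](C)([O-:1])[CH2:8]/[CH:2]=[CH:9]/c1ccc(Br)cc1>>C[N:7](C)[O:1][C@H:9](c1ccc(Br)cc1)[CH:2]=[CH2:8]`

The two reactions drawn here belong to one class: read from left to right, each is a [2,3]-Meisenheimer rearrangement of an allylic amine oxide.

Both reactions start from one framework. The nitrogen N7 carries two methyl groups, the oxygen O1 and the methylene carbon C8, with a formal positive charge on N7 and a formal negative charge on O1. C8 is joined to C2, and C2 is double-bonded to C9. In the 3-fluorophenyl member and the 4-bromophenyl member alike, C9-O1 forms and C8-N7 breaks in the same step. C2-C8 rises to a double bond, and C9-C2 drops to a single bond.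

The members differ in the group on C9, and C9 is an atom that gains a bond. This group is a phenyl ring in each molecule, attached directly to the reacting carbon. In the 3-fluorophenyl member, the ring bears a fluorine meta to the carbon joined to C9. In the 4-bromophenyl member, it bears a bromine para to that carbon. Each halogen therefore stands on the ring, further off from the reacting atoms.

Each product is neutral. N7 keeps its two methyl groups and is now bonded to O1, and O1 is bonded to C9. C9 is a stereocentre as drawn, bearing hydrogen, the substituted ring and C2, and C2 and C8 form a terminal vinyl group.

Either member's barrier starts from the reactant at its lowest located minimum; one set of geometries, from B3LYP-D3(BJ)/def2-SVP, serves both kinds of energy, and the harmonic frequencies come from there too; no lower barrier is named where the two lie within 1.0 kcal/mol; the level and the medium stay the same throughout: B3LYP-D3(BJ)/def2-SVP, in the gas phase; the zero-point-corrected energy is the electronic energy plus the zero-point energy of the harmonic vibrations.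

The 3-fluorophenyl member's barrier stands at 9.2 kcal/mol and the 4-bromophenyl member's at 10.3 kcal/mol in electronic energy, a gap of 1.1 kcal/mol with the 3-fluorophenyl member as the lower.

In the zero-point-corrected energy one finds a barrier of 7.5 kcal/mol for the 3-fluorophenyl member and of 8.6 kcal/mol for the 4-bromophenyl member: the two lie 1.1 kcal/mol apart, and the 3-fluorophenyl member has the lower barrier.

Going from electronic energy to the zero-point-corrected energy, the barrier of the 3-fluorophenyl member moves by -1.7 kcal/mol, that of the 4-bromophenyl member by -1.7 kcal/mol: taken as the 4-bromophenyl member's barrier less the 3-fluorophenyl member's, the gap is +1.1 kcal/mol before the change and after, no move to the tenth.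

For the 40 pairs counted in this class, which 31 reactions make up, by size, the median move is 1.7 kcal/mol for a barrier and 0.1 kcal/mol for a gap, and eight gaps of ten move by 0.3 kcal/mol or less; among the 19 pairs with a called gap in electronic energy the order is the same in the zero-point-corrected energy for 18, the other way round for none and too close to call for 1; the count holds this pair too.

Turning to a further pair of the class, the gap in the zero-point-corrected energy is estimated as the gap in electronic energy, plus or minus 0.3 kcal/mol in eight cases of ten; a barrier by itself moves by 1.7 kcal/mol in the median, at least twice as far as a gap (0.1 kcal/mol); the 0.3 kcal/mol comes from the spread of the gaps' moves and holds nothing of the error of the harmonic treatment.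

Worked on this pair: a move of 0.0 kcal/mol, within the 0.3 kcal/mol that eight of ten keep; the 3-fluorophenyl member has the lower barrier in electronic energy and in the zero-point-corrected energy alike: the order holds.

How often such an estimate holds was counted on some computed cases of the class; for further cases it may hold less often.

Outside that comparison, on the same geometries, the more reliable ωB97M-V/def2-TZVP gives electronic barriers of 20.4 kcal/mol for the 3-fluorophenyl member and 22.1 kcal/mol for the 4-bromophenyl member.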